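How high is the barrier for swinging the carbamate end of this molecule around? Start with the drawing: `C1[C@H:4]2C[C@H]([CH2:6][N:5]2[C:7](=[O:2])[O:1][C:3](C)(C)C)[C@@H]1Oc1c(c(Oc2c(nccc2)C)ncn1)C`. The step is a turn about the carbon-nitrogen bond in a carbamate. C7 is the hub: it carries the carbonyl oxygen O2 and the ester oxygen O1, which leads on to C3 of a tert-butyl group, and it is bonded to N5. N5 belongs to a bridged bicyclic amine. Its other neighbours are C4, a bridgehead carbon with a single hydrogen, and C6, a ring methylene. Further along the cage, an ether oxygen leads to a pyrimidine ring bearing a methyl group, and a second ether oxygen leads on to a pyridine ring, also bearing a methyl group. Those aromatic rings sit beyond the cage, away from C7. The source of the structures and energies is OrbMol v2, a neural network potential.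

Some questions before reading any numbers. Which neighbour of N5 faces O2 at each end of the path? Where do the groups on N5 go at the top? Does C7-N5 stretch on the way up, and does N5 pucker? Does the tert-butyl side of C7 join the motion?

First, the ends of the path. C6 and C4 trade places: C6 is on the side of O2 in the first minimum, C4 in the second minimum. At the transition state both groups on N5 lean toward O2, one on each face of the carbonyl plane. The torsion O2-C7-N5-C6 runs from about -20° through 67° in the transition state to about 160°. The torsion O2-C7-N5-C4 is about -160° in the first minimum, -59° in the transition state and about 15° in the second minimum.

Now the bonds around C7. C7-N5 passes from 1.36 Å in the first minimum to 1.42 Å at the saddle and to 1.36 Å in the second minimum. C7-O1 passes from 1.35 Å in the first minimum to 1.33 Å in the transition state and to 1.35 Å in the second minimum. C7-O2 is 1.21 Å at the transition state, against 1.21 Å in the first minimum and 1.22 Å in the second minimum. Then the nitrogen and the ester side. In the first minimum the angle sum at N5 is 351°, at the transition state about 340°, in the second minimum 353°. The twist about C7-O1 (zero when flat) stays at about 0° throughout. The potential was built to copy ωB97M-V/def2-TZVPD.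

Now the energies. Numbers mean gas-phase electronic energy, counted from the starting form. The path makes a climb of 16.8 kcal/mol to the saddle point. The path was traced from one starting conformer. End minus start comes to 0.0 kcal/mol, and the two count as level. Just one of the two paths over the top was followed.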